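`FC(F)(F)c1cccc(/[CH:4]=[CH:7]/[CH2:3][B:9](Cl)Cl)c1>>FC(F)(F)c1cccc([C@@H:4]([CH:7]=[CH2:3])[B:9](Cl)Cl)c1`

`N#CC/[CH:4]=[CH:7]/[CH2:3][B:9](Cl)Cl>>N#CC[C@H:4]([CH:7]=[CH2:3])[B:9](Cl)Cl`

As drawn, from left to right, either reaction is a 1,3-borotropic shift of an allylboron compound.

In both reactions the reacting frame is the same: a chain of three carbon atoms, C3, C7 and C4, with a double bond between C7 and C4 and a boron atom, B9, on the methylene carbon C3. B9 carries two chlorine atoms, and these stay on it throughout. Each reactant is an allylboron compound. In both reactions the B9-C4 bond forms and the B9-C3 bond breaks. In the same step, the C7-C4 bond drops to a single bond and the C3-C7 bond rises to a double bond. The one group that is changed stands on C4, directly on an atom that gains a bond. In the 3-(trifluoromethyl)phenyl member, C4 carries an aromatic ring, attached through one ring carbon, with a trifluoromethyl group meta to that carbon. In the cyanomethyl member, C4 carries a methylene carbon that bears a cyano group. Each product has B9 on C4, which then holds a hydrogen, B9, C7 and the changed group, and each is drawn with one configuration at that stereocentre. C7 and C3 form a terminal vinyl group on C4, with C3 as its methylene end.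

Both members' barriers are counted from the reactant at its lowest located minimum; which barrier is the lower is said only for gaps over 1.0 kcal/mol; the energies at both levels rest on the geometries optimised at B3LYP-D3(BJ)/def2-SVP; electronic energy and the gas phase apply to every barrier here. The 3-(trifluoromethyl)phenyl member's barrier stands at 28.7 kcal/mol and the cyanomethyl member's at 27.1 kcal/mol at B3LYP/def2-SVP, a gap of 1.6 kcal/mol with the cyanomethyl member as the lower. At B3LYP-D3(BJ)/def2-SVP, the 3-(trifluoromethyl)phenyl member has a barrier of 26.1 kcal/mol and the cyanomethyl member one of 24.7 kcal/mol, a gap of 1.4 kcal/mol with the cyanomethyl member as the lower. The 3-(trifluoromethyl)phenyl member's barrier moves by -2.6 kcal/mol from B3LYP/def2-SVP to B3LYP-D3(BJ)/def2-SVP, the cyanomethyl member's by -2.4 kcal/mol; the cyanomethyl member's barrier less the 3-(trifluoromethyl)phenyl member's makes a gap of -1.6 kcal/mol before the change and of -1.4 kcal/mol after, a move of 0.2 kcal/mol. Over 130 counted pairs, made of 95 reactions of this class, a gap moves by 0.6 kcal/mol in the median where a barrier moves by 2.5 kcal/mol (sizes alone), and by 1.1 kcal/mol or less in eight pairs of ten; of the 90 pairs whose gap is called at B3LYP/def2-SVP, the order at B3LYP-D3(BJ)/def2-SVP is the same in 83, the reverse in none and too close to call in 7; this pair is among those counted. Where a further pair of the class comes in, the gap at B3LYP-D3(BJ)/def2-SVP is usually found within 1.1 kcal/mol of the gap at B3LYP/def2-SVP; against a gap's 0.6 kcal/mol, a barrier's own median move is 2.5 kcal/mol: twice as much or more; these numbers leave aside how near either level comes to the truth. The gap of this pair moves by 0.2 kcal/mol, which lies within the 1.1 kcal/mol that covers eight cases of ten; the cyanomethyl member has the lower barrier at B3LYP/def2-SVP and at B3LYP-D3(BJ)/def2-SVP alike: the order holds.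

How often such an estimate holds was counted on some computed cases of the class; for further cases it may hold less often.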